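Notes to self on the ring closure of `N/[CH:4]=[C:1](\O)[N:8]=[C:3]=O` to `N[CH:4]1[C:3](=O)[N:8]=[C:1]1O`.

Start with what is drawn. C4 is an alkene carbon that bears one hydrogen and an amino group. Its partner in the double bond, C1, carries a hydroxyl group and the nitrogen N8. N8 is doubly bonded to C3, and C3 is doubly bonded to an oxygen, so C3 is the carbon of an isocyanate group. In the product C4 is joined to C3, so a ring closes. That ring holds four atoms: C4, C3, N8 and C1. As for the bookkeeping, C4-C3 forms. C1-C4 drops to a single bond. C1-N8 rises to a double bond. N8-C3 drops to a single bond. The oxygen on C3 stays doubly bonded, and the amino and hydroxyl groups stay where they are.

What would one expect from this alone? The forecaster mistakenly reasoned that the amino group should push electron density toward C4 and make it the nucleophilic end, when in fact an amino group on C4 pushes pi density toward the far carbon, C1. It thought that C3 should be the electrophilic end, so the pairing should be electronically sensible. Against that, the forecaster argued that a small ring with a double bond inside it should be costly, and that the conjugation of the open chain would have to be given up. The forecaster concluded that the product should lie above the reactant, so the transition state would look like the product. The forecaster judged that these opposing effects should fix the size of the barrier. With only one bond forming, the forecaster pictured a single continuous shift of pi density through N8, so the path should show no hidden intermediate.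

Now the calculation. Conventions: barriers are counted from the minimum at the reactant end of the path; unless something else is named they are given in electronic energy, in the gas phase, at B3LYP-D3(BJ)/def2-SVP. Also, charges are IAO charges and bond orders are Wiberg bond orders in the IAO basis.

Follow the path from the reactant end and keep an eye on the distance between C4 and C3. The top of the profile is the place to look: at 29% of the stretch of the path in which the bonds change the electronic energy at B3LYP-D3(BJ)/def2-SVP in the gas phase is 32.5 kcal/mol above the minimum at the reactant end of the path, with C4-C3 at 2.07 Å (bond order 0.39). For the climb itself the profile has a barrier in electronic energy above the minimum at the reactant end of the path at B3LYP-D3(BJ)/def2-SVP in the gas phase that comes to 32.5 kcal/mol. Single points on the same geometries give a barrier in electronic energy above the minimum at the reactant end of the path at ωB97M-V/def2-TZVP//B3LYP-D3(BJ)/def2-SVP in the gas phase that comes to 28.9 kcal/mol. On the height: the blind forecast of 30.0 kcal/mol for the barrier in electronic energy above the minimum at the reactant end of the path at B3LYP-D3(BJ)/def2-SVP in the gas phase came out 2.5 kcal/mol too low.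

Where along the bond changes does the saddle point sit? The blind forecast that the transition state would be late does not hold: judged by how far the bond changes have come, the transition state is central.

Next, go to the product end and check the new ring bond and the energy there: at 99% of the stretch of the path in which the bonds change the electronic energy at B3LYP-D3(BJ)/def2-SVP in the gas phase is 17.2 kcal/mol above the minimum at the reactant end of the path, with C4-C3 at 1.63 Å (bond order 0.83).

Last item, the shape of the profile between those two points: the blind forecast that the path would run in one stage holds: the path has a single stage.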